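Here is the step on the board, so read it with me: `CC1(C)C=C(C(=O)NCCC[N@H+:9](Cc2ccc[nH]2)[C@:3](Oc2ccccc2)(OC(C)(C)C)[O-:5])C(C)(C)N1.[nH:10]1cccc[c:1]1=[O:11]>>[N:9](CCCNC(C1=CC(C)(NC1(C)C)C)=O)(Cc1[nH]ccc1)[C@:3](OC(C)(C)C)([OH:5])Oc1ccccc1.[c:1]1([n:10]cccc1)[OH:11]`. What caught the forecaster's eye first? The forecaster thought that the charge-separated adduct on the left would be poorly stabilised, and it reasoned that O5 would be a very strong base.

Before we follow that thought, look at what is drawn. The change drawn is a proton relay via 2-pyridone that turns a zwitterionic tetrahedral adduct into the neutral form. In the substrate, N9 carries H9 and a positive charge, O5 carries a negative charge, and both atoms are bonded to C3. That carbon also bears a phenoxy group and a tert-butoxy group. N9 bears a pyrrolylmethyl group as well, and a propyl chain that runs through an amide to a five-membered ring. The pyridone holds H10 on N10, and O11 is bonded to C1. In the products N9 is a neutral amine nitrogen, O5 bears the former H10, and O11 bears the former H9. So two bonds form, O5-H10 and H9-O11, and two break, N9-H9 and N10-H10.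

Now, how would you size the barrier from the drawing alone? The forecaster argued that the ammonium at N9 should be a fairly good acid. It reasoned that neutralising the two charges should release a great deal of energy, and that the change of the pyridone into its hydroxypyridine tautomer should cost little in comparison. It judged that the difficulty would lie in adjusting the geometry of the ring formed by the two partners, and that any real bond-breaking penalty would count for little. The forecaster pictured the reactants as tightly held together, so that hardly any further reorganisation would be needed. It argued that loss of zero-point energy in the transferring modes should bring the free energy barrier down further.

Which hydrogen would you watch? The forecaster reasoned that the alkoxide at O5 would be the strongest driving force, so H10 should be the hydrogen further along. It pictured H10 at the transition state slightly closer to O5 than to N10, with the N10-H10 bond stretched.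

So what does the calculation give? A neural network potential named OrbMol v2 provided the structures and energies. Counting starts at the path's first minimum, with gas-phase free energy (Grimme's treatment of low modes, at 298 K and 1 atm), if nothing else is said; at the reactant end the molecules form one complex. The reactants face a 3.0 kcal/mol barrier. The blind guess of 3.0 kcal/mol for the barrier was right to the printed digit. For the step as a whole, the calculation gives a -0.2 kcal/mol reaction energy between the two end minima, the products staying together as one complex. At this level, and between those minima, the step releases less energy than the forecaster expected. The path was followed from a single initial conformer.

Now the geometry, and take H9 to begin with. The reactant has an N9-H9 distance of 1.04 Å at the start of the path, and the saddle point has N9-H9 measuring 1.11 Å at the saddle point. On the other side of H9, the saddle point has H9-O11 of length 1.47 Å in the transition structure, and the product has an H9-O11 length of 1.00 Å at the path's product end.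

Lengths are one measure, and here is a second: the Wiberg bond orders come from GFN2-xTB. Around H9 the transition state shows a bond order of 0.68 for N9-H9 in the transition state and a bond order of 0.21 for H9-O11. Around H10 it shows a bond order of 0.34 for N10-H10 and a bond order of 0.52 for O5-H10. The same structure also has a bond order of 1.12 for C3-O5 and a bond order of 1.40 for O11-C1.

And the lengths around H10? Take the new bond to O5. The product has O5-H10 measuring 0.99 Å at the end of the path, and the transition state has O5-H10 measuring 1.14 Å at the saddle point. The guess of 1.17 Å for O5-H10 lay 0.03 Å too long. What about N10-H10? The reactant has N10-H10 measuring 1.05 Å at the path's reactant end, and the transition state has N10-H10 measuring 1.38 Å in the transition structure. The guess of 1.30 Å for N10-H10 lay 0.08 Å too short. The potential stands in for ωB97M-V with def2-TZVPD. The energy of the saddle point was lowered by three tenths of a kcal/mol, to match DFT on similar steps.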